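Start with the groups on the reacting atoms of this reaction: `N#CC[N:5]=[N+:7]=[N-:3].CS(=O)(=O)[C:4](C)=[CH2:6]>>CS(=O)(=O)[C@:4]1(C)[N:5](CC#N)[N:7]=[N:3][CH2:6]1`. The step drawn here, read from left to right, is a 1,3-dipolar cycloaddition of an azide to an alkene. What sits where on the left? The azide, `N#CC[N:5]=[N+:7]=[N-:3]`, is cyanomethyl azide: its chain of three nitrogens, N5, N7 and N3, carries a cyanomethyl group on N5, and N3 is a bare end. You find the cyano group on the methylene carbon next to N5. As drawn, N7 bears the formal plus charge and N3 the formal minus charge. The alkene, `[CH2:6]=[C:4](C)S(C)(=O)=O`, is a vinyl sulfone: C4 carries a methyl group and a methylsulfonyl group, and C6 is a methylene end. And on the right? The product, `C[C@:4]1(S(C)(=O)=O)[CH2:6][N:3]=[N:7][N:5]1CC#N`, is a neutral five-membered ring of three nitrogens and two carbons, a triazoline. Which bonds are new? You count two: N5-C4 forms and N3-C6 forms. And which double bonds are gone? N5-N7 drops to a single bond, and C4-C6 drops to a single bond. In the product, C4 is a stereocentre, drawn as one configuration.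

The energies are electronic, in the gas phase; a reaction energy is the difference between the separate, relaxed molecules of the two sides; one set of geometries, optimised at B3LYP-D3(BJ)/def2-SVP, serves both levels. This step's reaction energy reads -35.2 kcal/mol at B3LYP-D3(BJ)/def2-SVP and -33.6 kcal/mol at ωB97M-V/def2-TZVP; that is a shift of +1.6 kcal/mol. Among the 636 steps counted for this class, the median shift is -2.8 kcal/mol and eight of ten fall between -3.9 kcal/mol and -1.6 kcal/mol; among those counted, this step lies over that span. With a further step of this class in hand, the reaction energy at ωB97M-V/def2-TZVP is estimated as the one at B3LYP-D3(BJ)/def2-SVP less 2.8 kcal/mol, with a margin of 1.2 kcal/mol, that span's farthest reach from its median; what the margin covers is the shift's spread among the counted steps, not the error of either level. Worked on this step, -35.2 kcal/mol less 2.8 kcal/mol makes -38.0 kcal/mol, where ωB97M-V/def2-TZVP gives -33.6 kcal/mol; the difference, 4.4 kcal/mol, is outside the margin.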